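The bonds to make and break stand in `C[Si](C)(C)Oc1cccc[n:6]1.[CH2:5]1[O:4][O:1]1>>C[Si](C)(C)Oc1cccc[n+:6]1[O-:4].[CH2:5]=[O:1]`: N6-O4 forms, while O4-O1 and O4-C5 break. The step drawn here, read from left to right, is an oxidation of a pyridine at nitrogen to its N-oxide by a dioxirane. The molecule `C[Si](C)(C)Oc1cccc[n:6]1` is a pyridine, a six-membered ring with one nitrogen. That nitrogen, N6, carries no hydrogen and no charge, and its neighbours are two ring carbons. One of those carbons bears an oxygen, and that oxygen is bonded to a silicon with three methyl groups. The second molecule, `[CH2:5]1[O:4][O:1]1`, is a three-membered ring of one carbon and two oxygens. C5 is a methylene carbon with two hydrogens, and it is bonded to O4 and to O1, which are also bonded to each other. O4 is the oxygen that passes to N6. The new bond in `C[Si](C)(C)Oc1cccc[n+:6]1[O-:4]` puts O4 on N6, with a formal plus charge on N6 and a formal minus charge on O4. O1-C5 rises to a double bond, and the second product is formaldehyde, `C=O`. The geometries come from B3LYP-D3(BJ)/def2-SVP; the barriers, electronic energies in the gas phase, count from the separated molecules. At B3LYP-D3(BJ)/def2-SVP this step's barrier is 5.2 kcal/mol, at B3LYP-D3(BJ)/def2-TZVP 8.9 kcal/mol: a move by +3.7 kcal/mol. Computed alike, 33 steps of its class show a median move of +0.9 kcal/mol; the middle eight tenths reach from +0.2 kcal/mol to +2.2 kcal/mol: this step lies over the upper end of that span. A median move of +0.9 kcal/mol is less than the scatter around it: the allowance counts for more than the median; the B3LYP-D3(BJ)/def2-TZVP barrier of a next step computed alike is estimated from its B3LYP-D3(BJ)/def2-SVP barrier by adding the class's median, and 1.3 kcal/mol is the allowance: among the steps counted the allowance covered eight of ten or more. This step's own barriers, 5.2 kcal/mol at B3LYP-D3(BJ)/def2-SVP and 8.9 kcal/mol at B3LYP-D3(BJ)/def2-TZVP, differ by 3.7 kcal/mol; the median puts the sum at 6.1 kcal/mol, a distance of 2.8 kcal/mol: outside the allowance. None of the 33 steps counted is this step.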